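`[CH:9]#[N+:2][S-:8].c1ccc([C:5](c2ncco2)=[O:4])cc1`

Two bonds have to be made, C9-O4 and S8-C5, and nothing breaks outright as drawn; C9-N2 and O4-C5 remain in place with a reduced order: `[CH:9]#[N+:2][S-:8].c1ccc([C:5](c2ncco2)=[O:4])cc1>>c1ccc([C@@:5]2(c3ncco3)[S:8][N:2]=[CH:9][O:4]2)cc1`.

The step drawn here, read from left to right, is a 1,3-dipolar cycloaddition of a nitrile sulfide to a carbonyl group.

One reactant is the parent nitrile sulfide. In this chain of three atoms, C9 carries a single hydrogen and is triply bonded to N2, and N2 is singly bonded to the terminal atom S8. As drawn, N2 carries a formal positive charge and S8 a formal negative charge. The other reactant is a ketone with no formal charge. Its carbonyl carbon C5 is double-bonded to O4 and carries two rings: a phenyl group and an oxazole ring, attached through the ring carbon that stands between the ring nitrogen and the ring oxygen.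

The two ends of the chain meet the two atoms of the carbonyl group. C9-O4 forms at the carbon end of the chain, and S8-C5 forms at the sulfur end. O4-C5 drops to a single bond. C9-N2 is triple as drawn in the nitrile sulfide and double as drawn in the product. The phenyl group and the oxazole ring take part in none of these bond changes.

The product is neutral as drawn and holds a new five-membered ring of C5, S8, N2, C9 and O4. C5 now bears O4, S8 and both rings, and it is drawn as a stereocentre with one defined configuration. C9 now bears its hydrogen, O4 and the double bond to N2.

B3LYP-D3(BJ)/def2-SVP, gas phase, for energies, geometries and harmonic frequencies alike; in this class two molecules meet at the saddle point, and both barriers count from the separated molecules. The energy that vibrations keep at absolute zero, the zero-point energy, differs between starting point and saddle point: that difference is added. 2.1 kcal/mol in electronic energy, 3.2 kcal/mol with zero-point energy: a correction of +1.1 kcal/mol. 42 reactions of the class are counted: their median correction is +1.2 kcal/mol, and four of five run from +0.9 kcal/mol to +1.8 kcal/mol. What to try on a further reaction of the class: add 1.2 kcal/mol, allow a margin of 0.6 kcal/mol; at least four cases in five stayed inside that. This reaction's own sum, 3.3 kcal/mol, misses the computed 3.2 kcal/mol by 0.1 kcal/mol: inside the margin.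

How often such an estimate holds was counted on some computed cases of the class; for further cases it may hold less often.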